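The forecaster could see two drawn molecules, the product, and the bonds that change. It could see no energy, no distance and no bond order of the calculation.

What do the structures show? Partner A is `[CH2:10]=[CH:8][C:9](=[CH2:7])Cl`, which bears C7, C8, C9 and C10, and partner B is `C[N:4](C)/[CH:2]=[CH:1]/C=O`, which bears C1, C2 and N4. In partner A a chlorine sits on C9, and C7 and C10 are the two methylene ends of the four-carbon chain. In partner B the dimethylamino group sits on C2 through N4, and the aldehyde group sits on C1. The new bonds are C10-C1 and C7-C2, so a six-membered carbon ring closes in the product `C[N:4](C)[C@H:2]1[CH2:7][C:9](Cl)=[CH:8][CH2:10][C@@H:1]1C=O`. Inside that ring C8-C9 rises to a double bond. C10-C8 drops to a single bond, C9-C7 drops to a single bond, and C1-C2 drops to a single bond.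

How high would the barrier be? The forecaster reasoned that the nitrogen lone pair of the dimethylamino group is already shared toward the aldehyde group. It thought that the double bond of partner B should therefore react less readily than that of an alkene bearing the aldehyde group alone. The forecaster also expected a cost in free energy for bringing two molecules into one.

Which new bond would be the shorter one at the saddle point? The forecaster pictured C2 as the carbon that takes electrons and C1 as the carbon that gives them. It thought that the chlorine should make C7 the end of partner A that carries more electron density. From this the forecaster expected C7-C2 to be the shorter contact and C10-C1 the longer one.

Where along the way would the saddle point lie? The forecaster argued that both new bonds would be only partly made there. It expected a transition state in the middle region between the two sides.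

Now to the optimised saddle point, which is endo and has the aldehyde group s-cis to the C1-C2 double bond, with six of the labelled atoms in a ring and N4 outside it. It has a single imaginary frequency of 500i cm-1. The contact between the aldehyde-bearing carbon and its methylene end comes out as a C10-C1 distance of 2.20 Å at the transition state. On this length, the forecast of 2.38 Å for C10-C1 is 0.18 Å longer than the calculated value.

The other contact shows a C7-C2 distance of 2.19 Å. The forecast of 2.18 Å for C7-C2 is 0.01 Å shorter than the calculated value and counts as a hit.

How far have the bonds come at that point? A word on the measure is needed: the bond orders are of Wiberg's kind, in the IAO basis and the charges are IAO charges, at B3LYP-D3(BJ)/def2-SVP. By that measure the calculation finds C10-C1 with a bond order of 0.39 at the transition state and C7-C2 with a bond order of 0.40. Expressed as progress, on average the two forming bonds stand at 41% of their change in bond order. As for the place of the saddle point along the way, the blind forecast that the transition state would be central holds: the transition state is central.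

What remains is the height of the climb. The convention is this: unless something else is named, an energy here is a free energy (low modes after Grimme, 1 M) at ωB97M-V/def2-TZVP on geometries from B3LYP-D3(BJ)/def2-SVP in the gas phase, and a barrier is counted from the separated molecules. The product side lies at a reaction energy of -16.6 kcal/mol in free energy (low modes after Grimme, 1 M) between the separate, relaxed molecules of the two sides at ωB97M-V/def2-TZVP//B3LYP-D3(BJ)/def2-SVP in the gas phase. For the climb itself the computed result is a barrier of 40.0 kcal/mol in free energy (low modes after Grimme, 1 M) above the separated molecules at ωB97M-V/def2-TZVP//B3LYP-D3(BJ)/def2-SVP in the gas phase. Set against that number, the blind forecast of 30.0 kcal/mol for the barrier in free energy (low modes after Grimme, 1 M) above the separated molecules at ωB97M-V/def2-TZVP//B3LYP-D3(BJ)/def2-SVP in the gas phase lies 10.0 kcal/mol under the calculated value.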